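How high is the barrier of this step, and is there only one number for it?

Let us take it slowly, starting from the drawing: `CCOC(=O)c1cc(C)[n:7][c:2]([N:6]=[N+:9]=[N-:4])c1>>CCOC(=O)c1cc(C)[n:7]2[c:2](c1)[n:6][n:9][n:4]2`. The azide chain stands on C2, and C2 is bonded directly to the ring nitrogen N7. N6 is attached to C2, N9 is the middle atom of the chain and N4 is its free end. The other neighbour of N7 carries the methyl group, and the ester group stands on the ring carbon para to N7. One bond forms, N7-N4, and none breaks. The product has a five-membered ring fused to the six-membered one.

As drawn, from left to right, this step is an azide-tetrazole ring closure.

From these structures the forecaster reasoned that the main cost would lie in bending the azide and concentrating negative charge on N4 as N7 commits its lone pair to a sigma bond. It reasoned that the ester group would lower the nucleophilicity of N7 and raise the barrier. The methyl group was expected to donate weakly and compensate in part. The forecaster expected the closed form to be the more stable of the two. It thought that the ester group would push the balance toward the open azide.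

Now we need numbers, and first a convention: unless something else is named, an energy here is an electronic energy at ωB97M-V/def2-TZVP on geometries from B3LYP-D3(BJ)/def2-SVP in the gas phase and a barrier is counted from the reactant at its lowest located minimum. For this step, the calculation finds a 19.7 kcal/mol barrier at ωB97M-V/def2-TZVP//B3LYP-D3(BJ)/def2-SVP in the gas phase, in electronic energy, above the reactant at its lowest located minimum. The blind forecast of 24.0 kcal/mol for the barrier in electronic energy above the reactant at its lowest located minimum at ωB97M-V/def2-TZVP//B3LYP-D3(BJ)/def2-SVP in the gas phase proved 4.3 kcal/mol too high.

That is one number for one saddle point. Other levels on the same geometries give others. Now change the level and leave the geometries alone. With the saddle point and the minima on both sides kept as optimised at B3LYP-D3(BJ)/def2-SVP, the barrier in electronic energy above the reactant at its lowest located minimum in the gas phase comes to 19.8 kcal/mol at B3LYP-D3(BJ)/def2-SVP, 19.9 kcal/mol at B3LYP-D3(BJ)/def2-TZVP, 20.6 kcal/mol at M06-2X/6-31G(d), 20.1 kcal/mol at PBE0-D3(BJ)/def2-SVP and 19.7 kcal/mol at ωB97M-V/def2-TZVP.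

Each of three levels can also be set against the level that supplied the geometries. To begin, set against B3LYP-D3(BJ)/def2-SVP, B3LYP-D3(BJ)/def2-TZVP//B3LYP-D3(BJ)/def2-SVP moves the barrier, counted from the reactant at its lowest located minimum, by 0.1 kcal/mol: the two values count as about the same; both barriers are in electronic energy in the gas phase. Then, set against B3LYP-D3(BJ)/def2-SVP, M06-2X/6-31G(d)//B3LYP-D3(BJ)/def2-SVP moves the barrier, counted from the reactant at its lowest located minimum, by 0.8 kcal/mol: the two values count as about the same; both barriers are in electronic energy in the gas phase. Finally, set against B3LYP-D3(BJ)/def2-SVP, PBE0-D3(BJ)/def2-SVP//B3LYP-D3(BJ)/def2-SVP moves the barrier, counted from the reactant at its lowest located minimum, by 0.3 kcal/mol: the two values count as about the same; both barriers are in electronic energy in the gas phase.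

Where does the step lead once the ring has closed? The step has a -6.5 kcal/mol reaction energy at ωB97M-V/def2-TZVP//B3LYP-D3(BJ)/def2-SVP in the gas phase, in electronic energy, between the minima at the two ends of the path. The closure shows a -6.5 kcal/mol reaction energy at ωB97M-V/def2-TZVP//B3LYP-D3(BJ)/def2-SVP in the gas phase, in electronic energy, between the reactant and the product, each at its lowest located minimum. The path has a -1.5 kcal/mol reaction energy at B3LYP-D3(BJ)/def2-SVP in the gas phase, in electronic energy, between the minima at the two ends of the path. For the balance between the two forms, the blind forecast of -3.0 kcal/mol for the reaction energy in electronic energy between the reactant and the product, each at its lowest located minimum at ωB97M-V/def2-TZVP//B3LYP-D3(BJ)/def2-SVP in the gas phase proved 3.5 kcal/mol too high.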